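`c1ccc([C:4]#[N+:3][S-:5])cc1.FC(F)(F)C[C:8]#[CH:2]>>FC(F)(F)C[c:8]1[c:4](-c2ccccc2)[n:3][s:5][cH:2]1`

`c1ccc([C:4]#[N+:3][S-:5])cc1.C1COC(C[C:8]#[CH:2])O1>>c1ccc(-[c:4]2[n:3][s:5][cH:2][c:8]2CC2OCCO2)cc1`

One class holds both reactions shown: taken from left to right as drawn, either one is a 1,3-dipolar cycloaddition of a nitrile sulfide to an alkyne.

The trifluoromethyl member and the 1,3-dioxolan-2-yl member differ in a single group: the trifluoromethyl group of the one stands as a 1,3-dioxolan-2-yl group in the other. On the left-hand side of each reaction stand two molecules. One is the nitrile sulfide `[S-:5][N+:3]#[C:4]c1ccccc1`, common to both members, with a phenyl ring on C4 and the atoms C4, N3 and S5 in a row. The partner is a terminal alkyne with its triple bond between C8 and C2 and a hydrogen on C2: `[CH:2]#[C:8]CC(F)(F)F` in the trifluoromethyl member, `[CH:2]#[C:8]CC1OCCO1` in the 1,3-dioxolan-2-yl member. On the right-hand side stands one molecule, `FC(F)(F)C[c:8]1[cH:2][s:5][n:3][c:4]1-c1ccccc1` in the trifluoromethyl member and `c1ccc(-[c:4]2[n:3][s:5][cH:2][c:8]2CC2OCCO2)cc1` in the 1,3-dioxolan-2-yl member. This molecule holds a five-membered ring with one nitrogen and one sulfur in it. The new bonds of the right-hand side are C4-C8 and S5-C2, and these close the ring. The triple bonds drawn at C4-N3 and C8-C2 are gone, and those atom pairs are joined by ring bonds. The formal charges on N3 and S5 are gone as well. The changed group sits further off, on both sides: it is bonded to a methylene carbon, and that methylene carbon is bonded to C8.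

Reaction energies are ranked with their signs, the more negative being the lower, and not ranked at 1.0 kcal/mol or less apart; for both members the reaction energy is taken between the separate, relaxed molecules of the two sides, right-hand side less left-hand side; the four reaction energies are electronic energies, computed for the gas phase; the same structures, those optimised at B3LYP-D3(BJ)/def2-SVP, are used at both levels.

At B3LYP-D3(BJ)/def2-SVP, -80.6 kcal/mol is computed as the reaction energy of the trifluoromethyl member, -81.9 kcal/mol as that of the 1,3-dioxolan-2-yl member; the 1,3-dioxolan-2-yl member's reaction energy is the lower of the two, by 1.3 kcal/mol.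

At ωB97M-V/def2-TZVP the trifluoromethyl member shows a reaction energy of -86.6 kcal/mol, the 1,3-dioxolan-2-yl member one of -87.2 kcal/mol; with a difference of 0.6 kcal/mol no lower member is named.

The difference, the 1,3-dioxolan-2-yl member's reaction energy less the trifluoromethyl member's, is what a formal exchange would cost or give: the 1,3-dioxolan-2-yl member's reaction forwards together with the trifluoromethyl member's backwards.

Between B3LYP-D3(BJ)/def2-SVP and ωB97M-V/def2-TZVP the shifts in reaction energy are -6.0 kcal/mol for the trifluoromethyl member, -5.3 kcal/mol for the 1,3-dioxolan-2-yl member; with its sign, the difference is -1.3 kcal/mol before and -0.6 kcal/mol after the change, 0.7 kcal/mol apart.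

From 325 reactions of this class 434 pairs were formed and counted: 0.5 kcal/mol is the median size of a difference's change, 6.5 kcal/mol that of a reaction energy's shift; in eight pairs out of ten the change is 1.1 kcal/mol or less; 229 pairs can be ranked at B3LYP-D3(BJ)/def2-SVP, and at ωB97M-V/def2-TZVP the ranking is unchanged in 199, reversed in 6 and lost, as too close, in 24; the pairs counted for the class include this pair.

For one more pair from the class, the difference at ωB97M-V/def2-TZVP can be put equal to the one at B3LYP-D3(BJ)/def2-SVP, a rule that is off by 1.1 kcal/mol or less eight times out of ten; in 199 of the 229 ranked pairs the lower member stays the same; one reaction energy alone shifts by 6.5 kcal/mol in the median, at least double the 0.5 kcal/mol of a difference; the counts compare one setting with the other and give no verdict on either level.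

Carried over unchanged, this pair's difference would be off by 0.7 kcal/mol, within the 1.1 kcal/mol allowed; the ranking that can be given at B3LYP-D3(BJ)/def2-SVP, with the 1,3-dioxolan-2-yl member lower, is too close to call at ωB97M-V/def2-TZVP.

How often such an estimate holds was counted on some computed cases of the class; for further cases it may hold less often.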